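Look at the reaction as drawn: `Cl[c:5]1o[cH:2][cH:1][cH:4]1.COC(OC)[CH:7]=[O:9]>>COC(OC)[C@@H:7]1[C@@H:2]2O[C@@:5](Cl)([CH:4]=[CH:1]2)[O:9]1`. What sits on the reacting atoms? On the furan ring, `Cl[c:5]1[cH:4][cH:1][cH:2]o1`, C5 carries the chlorine and C2 carries a hydrogen. On the aldehyde, `COC([CH:7]=[O:9])OC`, C7 carries the dimethoxymethyl group and a hydrogen, and O9 is the carbonyl oxygen. Now follow the drawing through to `COC(OC)[C@H:7]1[O:9][C@:5]2(Cl)[CH:4]=[CH:1][C@H:2]1O2`. C2-C7 forms and C5-O9 forms. C7-O9 drops to a single bond and C1-C4 rises to a double bond. You can see that C5 now holds the chlorine and two oxygens.

Now make one change. Replace the dimethoxymethyl group with a 2-chlorophenyl group, and you have `[O:9]=[CH:7]c1ccccc1Cl`. The furan stays as it was. The varied group stands on C7 itself, an atom of a forming bond.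

What would you expect from these structures alone? The forecaster reasoned that the 2-chlorophenyl aldehyde would have its carbonyl conjugated with the ring. It reasoned that this conjugation would fade as C7 turned tetrahedral, and that the barrier would have to pay it back. The forecaster thought the dimethoxymethyl group would withdraw through its two oxygens and would make C7 electrophilic with no conjugation to give up. The forecaster concluded that the dimethoxymethyl member should have the lower barrier, and it also guessed how wide the gap would be.

First the ground rules for the energies: unless something else is named, an energy here is an electronic energy at ωB97M-V/def2-TZVP on geometries from B3LYP-D3(BJ)/def2-SVP in the gas phase and a barrier is counted from the separated molecules. The blind forecast that the dimethoxymethyl member would have the lower barrier holds: the barrier in electronic energy above the separated molecules at ωB97M-V/def2-TZVP//B3LYP-D3(BJ)/def2-SVP in the gas phase for the 2-chlorophenyl member, 21.5 kcal/mol, is higher than that for the dimethoxymethyl member, 19.8 kcal/mol. On the size of that gap, the blind forecast of 2.0 kcal/mol for the gap by which the dimethoxymethyl member would lie below the other, both barriers taken in electronic energy above the separated molecules at ωB97M-V/def2-TZVP//B3LYP-D3(BJ)/def2-SVP in the gas phase, came out 0.3 kcal/mol too large, which counts as a hit. How far apart do the two members come? The barrier in electronic energy above the separated molecules at ωB97M-V/def2-TZVP//B3LYP-D3(BJ)/def2-SVP in the gas phase of the dimethoxymethyl member lies 1.7 kcal/mol below that of the 2-chlorophenyl member.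

Now open up the two transition states. Bond orders are Wiberg bond orders in the IAO basis and charges are IAO charges, at B3LYP-D3(BJ)/def2-SVP. Which bond do you look at? The varied group stands on C7. Begin with C2-C7, the bond at that atom. C2-C7 at the transition state of the dimethoxymethyl member, 1.84 Å, is shorter than that bond at the transition state of the 2-chlorophenyl member, 1.88 Å. And C5-O9, at the carbon with the chlorine? C5-O9 at the transition state of the 2-chlorophenyl member, 1.98 Å, is shorter than that bond at the transition state of the dimethoxymethyl member, 2.08 Å. How do the two bonds stand inside one member? At the transition state of the dimethoxymethyl member, C5-O9 is less advanced than C2-C7. Where along the path do you find these structures? The transition state is central in both members. What about the charges on the reacting atoms? The two members are about the same in the charge on C2, the charge on C5, the charge on C7 and the charge on O9, all at the transition state. And where does each step end? The reaction energy in electronic energy between the separate, relaxed molecules of the two sides at ωB97M-V/def2-TZVP//B3LYP-D3(BJ)/def2-SVP in the gas phase for the 2-chlorophenyl member, -1.5 kcal/mol, is higher than that for the dimethoxymethyl member, -5.6 kcal/mol.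

Does the C5-O9 distance go along with the barrier in this pair? In this pair the lower barrier in electronic energy above the separated molecules at ωB97M-V/def2-TZVP//B3LYP-D3(BJ)/def2-SVP in the gas phase goes with the longer C5-O9 distance at the transition state.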